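Which bonds change in the step `C[C:7](C)=[S+:2][O-:1].Fc1cccc([C:5]#[CH:8])c1>>C[C:7]1(C)[S:2][O:1][CH:8]=[C:5]1c1cccc(F)c1`, where does its transition state lie, and how high is its barrier?

Two bonds have to form, C7-C5 and O1-C8. No bond breaks outright in the drawing. C7-S2 drops to a single bond, and the triple bond C5-C8 becomes a double bond. As drawn, from left to right, this step is a 1,3-dipolar cycloaddition of a sulfine (a thiocarbonyl oxide) to an alkyne. Partner A is `C[C:7](C)=[S+:2][O-:1]`, which bears O1, S2 and C7, and partner B is `[CH:8]#[C:5]c1cccc(F)c1`, which bears C5 and C8. C7 carries two methyl groups, C5 carries the fluorophenyl ring, and C8 carries a hydrogen. The product ring holds five atoms: C7, S2, O1, C8 and C5. Three questions are open. Does the path pass through an intermediate? How far has each new bond come at the saddle point? Which partner gives up charge?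

Along the path the bonds change in one stage. The optimised saddle point has 2.49 Å for C7-C5 and 1.89 Å for O1-C8 at the transition state. For comparison, the product end has a C7-C5 distance of 1.54 Å at the product end of the path and an O1-C8 distance of 1.35 Å. Bond orders are Wiberg bond orders in the IAO basis and charges are IAO charges, at B3LYP-D3(BJ)/def2-SVP. In these terms, the bond order of O1-C8 at the transition state, 0.44, is larger than that of C7-C5, 0.24. Among the bonds already present, the saddle point has a bond order of 1.34 for C7-S2 at the transition state, a bond order of 2.37 for C5-C8 and a bond order of 1.08 for S2-O1. C7-C5 has covered 24% of the way to its product bond order, and O1-C8 has covered 39% of the way to its product bond order. On average the two forming bonds stand at 32% of their change in bond order, and the saddle point is early.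

Now the flow of charge between the partners. Partner A has given up 0.06 e of charge at the transition state, and partner B has taken up 0.06 e of charge at the transition state. On the orbital side, the gap from the HOMO of partner A to the LUMO of partner B at B3LYP-D3(BJ)/def2-SVP, 5.0 eV, and the gap from the HOMO of partner B to the LUMO of partner A at B3LYP-D3(BJ)/def2-SVP, 5.0 eV, are about the same.

The energies come next, on this convention: unless something else is named, barriers are counted from the complex of the two partners and given in electronic energy with zero-point energy, in the gas phase, at ωB97M-V/def2-TZVP//B3LYP-D3(BJ)/def2-SVP. What does it cost to bend each partner into shape? The electronic distortion energy of partner A at B3LYP-D3(BJ)/def2-SVP in the gas phase, 14.1 kcal/mol, is larger than that of partner B, 10.6 kcal/mol. Against that cost stands the attraction between the bent partners: the 14.1 kcal/mol of electronic energy to distort partner A, the 10.6 kcal/mol of electronic energy to distort partner B and the electronic interaction energy of -12.7 kcal/mol between them add up to the barrier of 12.0 kcal/mol in electronic energy above the separated molecules at B3LYP-D3(BJ)/def2-SVP in the gas phase.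

How high is the step on the convention above? The calculation gives a barrier of 29.7 kcal/mol above the complex of the two partners, in electronic energy with zero-point energy at ωB97M-V/def2-TZVP//B3LYP-D3(BJ)/def2-SVP in the gas phase. Where does the step end? It ends with a reaction energy of -35.3 kcal/mol between the minima at the two ends of the path, in electronic energy with zero-point energy at ωB97M-V/def2-TZVP//B3LYP-D3(BJ)/def2-SVP in the gas phase.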